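Note to self: read the structures before any numbers. In the reactant, `C[C:3](=[CH2:1])[CH-:7][N+:4](c1ccccc1Cl)=[CH2:6]`, C3 carries a methyl group and is double-bonded to the methylene end C1. N4 carries a phenyl ring with an ortho chlorine and is double-bonded to the second methylene end, C6. Between C3 and N4 stands C7, a carbon with one hydrogen and a formal negative charge; the formal positive charge is on N4. The chain runs C1, C3, C7, N4, C6, five atoms with a methylene at each end, so joining the ends closes a ring.

The whole change as drawn: `C[C:3](=[CH2:1])[CH-:7][N+:4](c1ccccc1Cl)=[CH2:6]>>C[C:3]1=[CH:7][N:4](c2ccccc2Cl)[CH2:6][CH2:1]1`. As drawn, from left to right, this step is a 1,5-electrocyclisation of a C-vinyl azomethine ylide.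

Reading across the arrow, C6-C1 forms. C3-C1 drops to a single bond, N4-C6 drops to a single bond, and C7-C3 rises to a double bond. The product carries no formal charges and its ring holds five atoms, with the methyl group still on C3 and the chlorinated phenyl ring still on N4.

What is open: how high is the barrier to this closure, what reaction energy goes with it, and how far do these numbers differ from one level to the next? The saddle point and the minima on both sides were optimised at B3LYP-D3(BJ)/def2-SVP, and each further level below is a single point on those structures. The level is B3LYP-D3(BJ)/def2-SVP in the gas phase, the energies are given in electronic energy and a barrier is counted from the reactant at its lowest located minimum, unless something else is named.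

In the calculation, closing C6-C1 takes a barrier that comes to 8.8 kcal/mol in electronic energy above the reactant at its lowest located minimum at B3LYP-D3(BJ)/def2-SVP in the gas phase. The step as a whole comes with a -44.4 kcal/mol reaction energy in electronic energy between the reactant and the product, each at its lowest located minimum at B3LYP-D3(BJ)/def2-SVP in the gas phase.

A change of basis set comes next, and the single point there yields a barrier that comes to 7.4 kcal/mol in electronic energy above the reactant at its lowest located minimum at B3LYP-D3(BJ)/6-31G(d)//B3LYP-D3(BJ)/def2-SVP in the gas phase. For the step as a whole it has a -46.1 kcal/mol reaction energy in electronic energy between the reactant and the product, each at its lowest located minimum at B3LYP-D3(BJ)/6-31G(d)//B3LYP-D3(BJ)/def2-SVP in the gas phase. Going from B3LYP-D3(BJ)/def2-SVP to B3LYP-D3(BJ)/6-31G(d)//B3LYP-D3(BJ)/def2-SVP, in electronic energy in the gas phase, lowers the barrier, counted from the reactant at its lowest located minimum, by 1.4 kcal/mol.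

Last comes another functional with another basis set, and its single point yields a barrier that comes to 8.7 kcal/mol in electronic energy above the reactant at its lowest located minimum at PBE0-D3(BJ)/def2-TZVP//B3LYP-D3(BJ)/def2-SVP in the gas phase. For the step as a whole it has a -47.3 kcal/mol reaction energy in electronic energy between the reactant and the product, each at its lowest located minimum at PBE0-D3(BJ)/def2-TZVP//B3LYP-D3(BJ)/def2-SVP in the gas phase. Going from B3LYP-D3(BJ)/def2-SVP to PBE0-D3(BJ)/def2-TZVP//B3LYP-D3(BJ)/def2-SVP, in electronic energy in the gas phase, moves the barrier, counted from the reactant at its lowest located minimum, by 0.1 kcal/mol: the two values count as about the same.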